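A: The forecaster could see the structures, the bonds that change and the question asked; it could see no number from the calculation. The drawing it had was this: `n1cnc2n(n[c:3]([CH:5]=[CH2:4])c2c1N)[C@H]1[C@H](O)[C@@H]([C@@H](CO)O1)O.[C:1](F)(F)F>>n1(n[c:3](c2c1ncnc2N)[CH:5][CH2:4][C:1](F)(F)F)[C@@H]1O[C@H](CO)[C@@H](O)[C@H]1O`

B: What can be read straight off that drawing?

A: The drawing shows an attack of a carbon radical at the unsubstituted end of a vinyl arene.

A: C4 is the methylene end of the vinyl group, C5 joins that group to the ring carbon C3, and C1 is the carbon of the trifluoromethyl radical. C4-C1 forms and C4-C5 falls to a single bond. In the drawn product, C5 carries the unpaired electron.

B: From that alone, what height did the forecaster reason toward?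

A: The forecaster reasoned that a strong carbon-carbon sigma bond would replace a pi bond. It expected the product radical to be conjugated and the step to be strongly exothermic. It also expected the fused ring with its amino group to raise the alkene's filled orbital, and that this should favour mixing with the radical's low-lying orbital. The forecaster concluded that the transition state should be very early, with a tiny intrinsic barrier.

B: Tiny, and yet it guessed a barrier that was clearly positive?

A: The forecaster reasoned that the count would begin from the two partners in contact. It expected those contacts with the polar heterocycle to stabilise the pair, and it thought that some of this gain would be lost when the radical moved to C4.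

B: And the forming bond?

A: It expected a long C4-C1, as an early transition state for a very exothermic addition should have.

B: Then let us turn to the calculation. What are its terms?

A: Briefly, barriers start from the complex of both partners, as gas-phase electronic energy. The source of both energies and geometries is the neural network potential OrbMol v2.

B: How high is the step?

A: The climb comes out as a barrier of 3.0 kcal/mol. The blind guess of 3.0 kcal/mol for the barrier was right to the printed digit. The barrier starts from one conformer and arrangement of the partners, and a lower one is not ruled out.

B: And the overall energy of the step?

A: For the same step the calculation gives a reaction energy that comes to -44.6 kcal/mol between the two end minima.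

B: Now the geometry. What happens to the old double bond?

A: The optimised structures have a C4-C5 distance of 1.33 Å at the start of the path, C4-C5 at 1.34 Å at the transition state and C4-C5 at 1.49 Å in the path's last minimum.

B: And the link from C5 to the ring?

A: There the computed structures show C5-C3 measuring 1.47 Å at the path's reactant end, C5-C3 at 1.46 Å at the saddle and C5-C3 at 1.39 Å in the path's last minimum.

B: That leaves the new bond.

A: The geometries place C4-C1 at 1.52 Å at the product end of the path and C4-C1 at 2.53 Å in the transition structure. The guess of 2.35 Å for C4-C1 came out 0.18 Å too short. The potential was fitted to ωB97M-V in def2-TZVPD.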